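`O=[C:7]1[CH2:9][C:6](c2ccncc2)=[C:8](Cl)[CH2:5][O:4]1`

If we change just the group on C6, what happens to the barrier for losing carbon dioxide from this six-membered lactone? Let us put both molecules on the board: the 4-pyridyl member, `O=[C:7]1[CH2:9][C:6](c2ccncc2)=[C:8](Cl)[CH2:5][O:4]1`, and the 4-(methoxycarbonyl)phenyl member, `COC(=O)c1ccc([C:6]2=[C:8](Cl)[CH2:5][O:4][C:7](=O)[CH2:9]2)cc1`. Going round the ring, we meet O4, then C7 with its carbonyl oxygen, then C9, C6, C8 with its chlorine, and C5. The 4-pyridyl member is joined to C6 through the carbon opposite its ring nitrogen. The other member has a phenyl ring on C6, carrying the ester group opposite the point of attachment.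

Now the step itself, written for the 4-pyridyl member: `O=[C:7]1[CH2:9][C:6](c2ccncc2)=[C:8](Cl)[CH2:5][O:4]1>>O=[C:7]=[O:4].Cl[C:8]([C:6](c1ccncc1)=[CH2:9])=[CH2:5]`. Two bonds break, C9-C7 and C5-O4. C7 and O4 leave as carbon dioxide, and O4-C7 rises to a double bond. What stays behind is a diene: C9-C6 rises to a double bond, C8-C5 rises to a double bond, and C6-C8 drops to a single bond.

Where does our change sit relative to all this? C6 keeps both its ring neighbours, C9 and C8, and it gains and loses no bond. It stands next to C9, one end of a breaking bond, and two bonds away from C5, one end of the other.

That leaves us with some open questions. How high is the barrier in each member? What happens at C9, and what happens at C5? Let us agree on our energies: barriers are counted from the reactant at its lowest located minimum; unless something else is named they are given in electronic energy, in the gas phase, at ωB97M-V/def2-TZVP//B3LYP-D3(BJ)/def2-SVP. For the barrier, going from the 4-(methoxycarbonyl)phenyl member to the 4-pyridyl member raises the barrier in electronic energy above the reactant at its lowest located minimum at ωB97M-V/def2-TZVP//B3LYP-D3(BJ)/def2-SVP in the gas phase by 2.9 kcal/mol, from 45.8 kcal/mol to 48.7 kcal/mol.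

Now we go to the two saddle points and take one bond at a time. C9 is the breaking-bond atom beside the group, and we begin with C9-C7. How long is it in each structure? The calculation finds that C9-C7 at the transition state of the 4-(methoxycarbonyl)phenyl member, 1.73 Å, is shorter than that bond at the transition state of the 4-pyridyl member, 1.77 Å. Then we walk round the ring to C5-O4. In the optimised structures, C5-O4 at the transition state of the 4-(methoxycarbonyl)phenyl member, 2.22 Å, is longer than that bond at the transition state of the 4-pyridyl member, 2.18 Å.

Lengths alone leave open how far each bond has come, and for that we need a scale: the bond orders are of Wiberg's kind, in the IAO basis, at B3LYP-D3(BJ)/def2-SVP. Which of the two breaking bonds has moved on further in each structure? At the transition state of the 4-pyridyl member, C5-O4 is further along than C9-C7, and at the transition state of the 4-(methoxycarbonyl)phenyl member, C5-O4 is further along than C9-C7. Setting the two structures side by side, the two members are about the same in the share of its change in bond order that C9-C7 has made and the share of its change in bond order that C5-O4 has made, all at the transition state.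

Where along the path do these saddle points stand? The transition state is central in both members.

And where does the step end? The reaction energy in electronic energy between the separate, relaxed molecules of the two sides at ωB97M-V/def2-TZVP//B3LYP-D3(BJ)/def2-SVP in the gas phase for the 4-(methoxycarbonyl)phenyl member, 1.3 kcal/mol, and that for the 4-pyridyl member, 1.0 kcal/mol, are about the same.

One last look at the pair of barriers: the barrier in electronic energy above the reactant at its lowest located minimum at B3LYP-D3(BJ)/def2-SVP in the gas phase for the 4-(methoxycarbonyl)phenyl member, 39.7 kcal/mol, is lower than that for the 4-pyridyl member, 43.5 kcal/mol.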